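The problem as it is set: the step is `[H]/[N:8]=[N+:5](/N(C)[O-:2])[CH2:6]O>>[H]/[N:8]=[N:5]/N(C)[O:2][CH2:6]O`, in which a hydroxymethyl carbon changes its partner inside one molecule. How high is the barrier, and which of the two changing bonds, C6-N5 or C6-O2, is further along at the transition state? The convention for the answer is this: energies are given in electronic energy at B3LYP-D3/TZVP in the gas phase, unless something else is named, and a barrier is counted from the reactant as the data set optimised it on its own. The RGD1 data set reports no path followed from this saddle point at a DFT level; it assigned the saddle point to this reaction with a trained classifier; the energies, at B3LYP-D3/TZVP, are the set's own, and the bond orders and charges are ours, at B3LYP-D3(BJ)/def2-SVP on the set's geometries. The data set lists this step in the opposite direction: the side told here as the reactant is the one that it lists as the product, and the barrier told here is counted from the data set's own energies of the saddle point and of that side.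

What has to be known first is what the drawn structures themselves say. In the reactant `[H]/[N:8]=[N+:5](\[CH2:6]O)N(C)[O-:2]`, C6 is bonded to N5, which carries a formal positive charge. O2 carries a formal negative charge and sits on the methylated nitrogen next to N5. In the product `[H]/[N:8]=[N:5]/N(C)[O:2][CH2:6]O`, all atoms are drawn neutral, and C6 is bonded to O2. So C6-N5 breaks and C6-O2 forms. The reacting atoms C6, N5, the methylated nitrogen and O2 make a ring of four atoms at the transition state.

What kind of saddle point would one picture from that alone? The forecaster reasoned that O2 attacks C6 from inside a small ring, and it reasoned that the bent approach should cost energy. It thought that a positively charged nitrogen should depart readily. The forecaster argued that the hydroxyl group on C6 could support the carbon, so that both partial bonds should be stretched. It expected the forming bond to be the more stretched of the two, because the oxygen would have to reach across the ring. The forecaster judged that the recombination of charge should help the step, so it expected the ring penalty to be partly offset in the barrier.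

How stretched are the two contacts to C6? The calculation gives lengths of 2.30 Å for C6-N5 and 2.26 Å for C6-O2 at the transition state. On the breaking bond: the forecast of 2.05 Å for C6-N5 was 0.25 Å too short. On the forming bond: the forecast of 2.15 Å for C6-O2 was 0.11 Å too short, which counts as a hit.

A length alone does not say how much bonding is left, and for that a definition is needed: bond orders are Wiberg bond orders in the IAO basis and charges are IAO charges, at B3LYP-D3(BJ)/def2-SVP on the data set's geometries. The saddle point shows C6-N5 with a bond order of 0.25 at the transition state and C6-O2 with a bond order of 0.29. Each value has to be set against what that bond does between reactant and product: C6-N5 has made 72% of its change in bond order, and C6-O2 has made 30% of its change in bond order. That answers the second question of the problem: at the transition state, C6-N5 is further along than C6-O2. On the position of the saddle point between the two sides: on average the two forming and breaking bonds stand at 51% of their change in bond order at the transition state, and the transition state is central.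

Where does the charge sit in this picture? The calculation finds C6 with a charge of 0.08 e at the transition state, beside N5 with a charge of -0.03 e and O2 with a charge of -0.53 e. The neighbouring nitrogen-nitrogen bond is drawn double on both sides, and the calculation gives N5-N8 with a bond order of 1.48.

Now the energies. What does removing the formal charges bring? The calculation gives a reaction energy in electronic energy at B3LYP-D3/TZVP in the gas phase (between the molecules of the two sides, each as the data set optimised it on its own) that comes to -16.0 kcal/mol. And what does the four-atom ring with its two stretched contacts cost? The calculation gives a barrier in electronic energy at B3LYP-D3/TZVP in the gas phase (above the reactant as the data set optimised it on its own) that comes to 40.3 kcal/mol. On the height of the barrier: the blind forecast of 25.0 kcal/mol for the barrier in electronic energy at B3LYP-D3/TZVP in the gas phase (above the reactant as the data set optimised it on its own) was 15.3 kcal/mol too low. For the way back the calculation gives a 56.3 kcal/mol reverse barrier in electronic energy at B3LYP-D3/TZVP in the gas phase (above the product as the data set optimised it on its own).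

In short: a barrier of 40.3 kcal/mol in electronic energy at B3LYP-D3/TZVP in the gas phase (above the reactant as the data set optimised it on its own); C6-N5 further along than C6-O2 at the transition state.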